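Bonds to keep straight in `CC[C@@H:5](CC(=O)OC)[C:6](=O)[N:2]=[N+:9]=[N-:3]>>CC[C@@H:5](CC(=O)OC)[N:2]=[C:6]=O.[N:9]#[N:3]`: C5-N2 has to form, while C5-C6 and N2-N9 have to break.

As drawn, from left to right, this step is a Curtius rearrangement.

Now the step itself, atom by atom. The reactant is an acyl azide. C6 is its carbonyl carbon, and the azide chain runs from C6 through N2 and N9 to N3, with the formal plus on N9 and the formal minus on N3. On the other side stand two molecules, the isocyanate `CC[C@@H](CC(=O)OC)N=C=O` and dinitrogen `N#N`, and neither carries a formal charge.

So one bond forms and two break, all in the same step. C5 starts out joined to C6 and ends up joined to N2. N2 starts with C6 and N9 as neighbours and ends with C5 and C6. C6 gives up C5 and keeps its oxygen, which leaves it with two neighbours, N2 and that oxygen, and a double bond to each. N9 and N3 stay joined to each other and leave as one molecule.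

Two further bonds change in order. C6-N2, single in the azide, rises to a double bond in the isocyanate. N9-N3, double as the azide is drawn, rises to a triple bond in dinitrogen. N2-N9 is also drawn double, and the whole of that link has to go.

What sits at the reacting atoms? Beside C6, C5 bears an ethyl group, one hydrogen and a methylene group, and that methylene carries a methyl ester. So the ester group stands one carbon away from C5, and none of its bonds changes as drawn. C5 has four different groups on it in the azide and four different groups on it in the isocyanate, so it is a stereocentre on both sides of the arrow. N2, N9 and N3 carry no substituents of their own, and the only atom on C6 outside the reacting set is the carbonyl oxygen.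

Energies are electronic, at B3LYP-D3(BJ)/def2-SVP in the gas phase, counted from the minimum at the reactant end of the path; how far a bond has come means the share made of its change in Wiberg bond order between the path's two ends.

34.2 kcal/mol up to the saddle point, -46.8 kcal/mol from end to end of the path.

At the saddle point C5-N2 measures 2.19 Å (bond order 0.15), C5-C6 measures 1.60 Å (bond order 0.77) and N2-N9 measures 1.79 Å (bond order 0.48).

There the three forming and breaking bonds have come 34% of their way on the mean; in its class, 165 steps computed alike, the median is 35% and eight of ten lie between 33% and 36%: this step lies at the lower edge of that span, within a point of its end.

Up to a reaction energy of -47.7 kcal/mol, their median, these steps make up the more downhill half, with saddle points at a median of 35%; the other half at 35%: within a point of each other: in this class the two halves do not part; this step is of the less downhill half.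

Beside two other classes computed alike, from the most downhill on, each with its median reaction energy and the median of how far the bonds have come at its saddle points: this step's own class, 165 steps: -47.7 kcal/mol, 35%; 53 steps of the kind a [2+2] cycloaddition of a ketene with an alkene to a cyclobutanone: -28.4 kcal/mol, 41%; 71 steps of the kind a 1,3-dipolar cycloaddition of nitrous oxide to an alkene: +0.9 kcal/mol, 42%.

Eight of ten or more of the steps of this step's class keep within 2 points of its median; allow for as much on a next step of the class. With the geometries unchanged, a better level, ωB97M-V/def2-TZVP, gives this step a barrier of 26.0 kcal/mol and a reaction energy of -54.7 kcal/mol. At ωB97M-V/def2-TZVP the median reaction energy for this step's class would be about -56 kcal/mol in place of -47.7 kcal/mol. At ωB97M-V/def2-TZVP the median reaction energy for the 1,3-dipolar cycloaddition of nitrous oxide to an alkene would be about -5 kcal/mol in place of +0.9 kcal/mol, so over half of the steps counted for it are downhill, not uphill.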